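`N[C:5](N)=[N:6]O.C/[CH:9]=[CH:7]\N`

Look at four atoms on your page: C5, N6, C7 and C9. They make up the ring in which the bonds change, and the reaction as drawn is `N[C:5](N)=[N:6]O.C/[CH:9]=[CH:7]\N>>C[C@@H:9]1[N:6](O)[C:5](N)(N)[C@@H:7]1N`. Let us read it from left to right. The first molecule is `N[C:5](N)=[N:6]O`. You see two amino groups on C5, a hydroxyl group on N6, and a double bond joining C5 and N6. The second molecule is `C/[CH:9]=[CH:7]\N`. It carries a methyl group on C9 and an amino group on C7, and those two carbons share a double bond.

Which atoms pair up? C7 meets C5, and C9 meets N6. So two bonds form, C7-C5 and C9-N6. What becomes of the two double bonds? C7-C9 drops to a single bond. C5-N6 drops to a single bond as well. Now turn to the right-hand side, where the drawn product is a four-membered ring: `C[C@H:9]1[C@@H:7](N)[C:5](N)(N)[N:6]1O`. Walk around that ring and you pass C7-C5, C5-N6, C9-N6 and C7-C9. Check the groups too. N6 carries the hydroxyl group, C5 carries both amino groups, C7 carries its amino group, and C9 carries its methyl group. Every group stays on the atom where it started, and nothing leaves.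

That drawing leaves three things open, and I want you to keep them in mind. Where along the path does the transition state lie? How high is it? And do C7-C5 and C9-N6 change together or one after the other?

Two conventions for our walk along the path. The level is B3LYP-D3(BJ)/def2-SVP in the gas phase and the energies are given in electronic energy, unless something else is named; a barrier is counted from the complex of the two partners. The bond orders are of Wiberg's kind, in the IAO basis.

So, where is the summit of the climb? The transition state comes at 39% of the stretch of the path in which the bonds change, and judged by how far the bond changes have come, the transition state is central. What should you look at up there? Watch the two new bonds, C7-C5 and C9-N6, with the distance and the bond order of each. 39% into the stretch of the path in which the bonds change, the electronic energy at B3LYP-D3(BJ)/def2-SVP in the gas phase stands at 70.7 kcal/mol above the complex of the two partners; C7-C5 is 1.95 Å long (bond order 0.46), C9-N6 is 2.25 Å long (0.37).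

And how high is that summit? The calculation gives a barrier in electronic energy above the complex of the two partners at B3LYP-D3(BJ)/def2-SVP in the gas phase that comes to 70.7 kcal/mol. Beside it stands a barrier in electronic energy above the complex of the two partners at ωB97M-V/def2-TZVP//B3LYP-D3(BJ)/def2-SVP in the gas phase that comes to 72.2 kcal/mol.

Now for the order of the two new bonds. How does the path run? Along the path the bonds change in one stage. And where does each new bond reach its midpoint? C7-C5 is half changed at 38% of the stretch of the path in which the bonds change, and C9-N6 is half changed at 47% of that stretch.

Go on past the summit, and look at the same two distances and their bond orders once more. 75% into the stretch of the path in which the bonds change, the electronic energy at B3LYP-D3(BJ)/def2-SVP in the gas phase stands at 53.3 kcal/mol above the complex of the two partners; C7-C5 is 1.60 Å long (bond order 0.85), C9-N6 is 1.95 Å long (0.73). At 75% of that stretch the path is not yet at its end: the energy there lies 38.6 kcal/mol above the minimum at the product end of the path. The step as a whole comes to a 14.7 kcal/mol reaction energy in electronic energy between the minima at the two ends of the path at B3LYP-D3(BJ)/def2-SVP in the gas phase.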